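Notes to self, for later. The forecaster had the structures, the list of bonds that change, the level, the medium and the question. It had no number from the calculation: no barrier, no length, no bond order. The whole starting point was this drawing: `CC(C)(C)[N+:3](=[CH2:8])[O-:6].N#C/[CH:1]=[CH:9]\C#N>>CC(C)(C)[N:3]1[CH2:8][C@H:1](C#N)[C@H:9](C#N)[O:6]1`. The step drawn here, read from left to right, is a 1,3-dipolar cycloaddition of a nitrone to an alkene. Partner A is `[CH2:8]=[N+:3]([O-:6])C(C)(C)C`, which bears N3, O6 and C8, and partner B is `N#C/[CH:1]=[CH:9]\C#N`, which bears C1 and C9.

Reading the drawing first. In partner A, N3 carries the formal plus charge and a tert-butyl group. O6 carries the formal minus charge. C8 is a methylene end, doubly bonded to N3. In partner B, C1 and C9 are joined by a double bond, and each of them holds a cyano group. Two bonds form, C8-C1 and O6-C9. C8-N3 drops to a single bond, and C1-C9 drops to a single bond. The product ring holds N3, C8, C1, C9 and O6, five atoms, with the tert-butyl group still on N3 and the two cyano groups on neighbouring ring carbons.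

Now the forecast, kept short. The forecaster reasoned that the two cyano groups would make partner B strongly electron-poor. It argued that the main orbital contact should run from the filled orbital of partner A into the empty orbital of partner B. The forecaster mistook C8 for the more nucleophilic end, with the larger coefficient; in a nitrone that end is the oxygen. It expected the new carbon-carbon bond to be the shorter of the two forming bonds at the saddle point. The forecaster judged that the cyano groups should ease the climb compared with a simple alkene. It reasoned that bending both partners would still cost energy. From there the forecaster guessed one figure for the barrier and one length for each forming bond. The forecaster concluded that the transition state would be early, since both new bonds should still sit beyond their final lengths.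

Over to the calculation. The path runs in one stage, and the saddle point on that path carries a single imaginary frequency of 386i cm-1.

First question: how high is the climb? The setting, unless another is named: electronic energy, ωB97M-V/def2-TZVP//B3LYP-D3(BJ)/def2-SVP, the gas phase, with a barrier measured from the complex of the two partners. With the saddle point and the minima on both sides kept as optimised at B3LYP-D3(BJ)/def2-SVP, the barrier in electronic energy above the complex of the two partners in the gas phase comes to 11.4 kcal/mol at B3LYP-D3(BJ)/def2-SVP, 13.6 kcal/mol at ωB97X-D/6-311+G(d,p), 11.3 kcal/mol at ωB97X-D/def2-SVP, 14.2 kcal/mol at ωB97X-D/def2-TZVP and 13.4 kcal/mol at ωB97M-V/def2-TZVP. The blind forecast of 12.0 kcal/mol for the barrier in electronic energy above the complex of the two partners at ωB97M-V/def2-TZVP//B3LYP-D3(BJ)/def2-SVP in the gas phase was 1.4 kcal/mol too low, which counts as a hit.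

Where does the energy of that climb go? Each partner has to change shape to reach the saddle point: the electronic distortion energy of partner B at B3LYP-D3(BJ)/def2-SVP in the gas phase, 14.1 kcal/mol, is smaller than that of partner A, 18.0 kcal/mol. Set beside those costs, the calculation has an electronic interaction energy of -31.5 kcal/mol between the two distorted partners at the transition state at B3LYP-D3(BJ)/def2-SVP in the gas phase. For the step as a whole, the two ends of the path differ by a reaction energy of -19.7 kcal/mol in electronic energy between the minima at the two ends of the path at ωB97M-V/def2-TZVP//B3LYP-D3(BJ)/def2-SVP in the gas phase.

Next, the geometry of the saddle point, one forming bond at a time. The carbon-carbon contact comes first, with C8-C1 measuring 2.07 Å at the transition state. The forecast of 2.15 Å for C8-C1 was 0.08 Å too long, which counts as a hit. Turning to the oxygen end of partner A, the optimised structure has O6-C9 measuring 2.00 Å. The forecast of 2.35 Å for O6-C9 was 0.35 Å too long. The guess that the carbon-carbon bond would be the shorter of the two forming bonds does not hold. For scale, the finished ring has C8-C1 measuring 1.57 Å at the product end of the path and O6-C9 measuring 1.43 Å.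

The motion across the saddle point splits up as well: C8-C1 makes up 71% of the stretching of the two forming bonds in the imaginary mode, and O6-C9 makes up 29% of the stretching of the two forming bonds in the imaginary mode.

One convention before the last question: by bond order is meant the Wiberg bond order in the IAO basis, by charge the IAO charge, at B3LYP-D3(BJ)/def2-SVP. How far have the bonds come? The new contacts stand at a bond order of 0.48 for C8-C1 at the transition state and a bond order of 0.41 for O6-C9. The bonds of the old framework stand at a bond order of 1.33 for C8-N3, a bond order of 1.30 for C1-C9 and a bond order of 1.24 for N3-O6. As for progress, C8-C1 stands at 49% of its change in bond order, and O6-C9 stands at 40% of its change in bond order. On average the two forming bonds stand at 45% of their change in bond order. The saddle point also has a synchronicity of 0.90 at the transition state. The blind forecast that the transition state would be early does not hold: this is a central transition state.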